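`CCC(=O)/[CH:4]=[CH:1]/[O:7][CH2:3][C:5]#[CH:2]>>CCC(=O)[C@@H:4]([CH:2]=[C:5]=[CH2:3])[CH:1]=[O:7]`

`c1ccc(O/[CH:4]=[CH:1]/[O:7][CH2:3][C:5]#[CH:2])cc1>>c1ccc(O[C@@H:4]([CH:2]=[C:5]=[CH2:3])[CH:1]=[O:7])cc1`

The two reactions drawn here belong to one class: read from left to right, each is a propargyl Claisen-type [3,3]-sigmatropic rearrangement to an allene.

Same core in both the propanoyl member and the phenoxy member: a terminal alkyne C5-C2, with C2 as the end carbon bearing hydrogen, is joined through the methylene carbon C3 to the ether oxygen O7, and O7 sits on C1 of the double bond C1-C4. Read along the chain, the reacting atoms run C4, C1, O7, C3, C5, C2, six atoms in a row. Bond changes, told once for both: C4-C2 forms and O7-C3 breaks. The rest of the chain reorganises around that: C1-O7 rises to a double bond, C4-C1 drops to a single bond, C3-C5 rises to a double bond, and the triple bond C5-C2 becomes a double bond. The one group that differs sits directly on C4, an atom that gains a bond. In the propanoyl member it is the propanoyl group, attached through its carbonyl carbon; in the phenoxy member it is the phenoxy group, attached through its oxygen. Each product has an aldehyde at C1, with O7 as its oxygen, and an allene C2-C5-C3 ending in a methylene at C3; C4 carries hydrogen, C1, C2 and the varied group.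

No structure is optimised anew for the other kind of energy: geometries and harmonic frequencies are those of B3LYP-D3(BJ)/def2-SVP; either member's barrier starts from the reactant at its lowest located minimum; all barriers here come from one level, B3LYP-D3(BJ)/def2-SVP, in the gas phase; no lower barrier is named where the two lie within 1.0 kcal/mol; a free energy here means 298.15 K and an ideal gas at 1 atm for every molecule.

In electronic energy the calculation gives 30.6 kcal/mol for the propanoyl member and 24.0 kcal/mol for the phenoxy member; the phenoxy member's is the lower by 6.6 kcal/mol.

In free energy, the propanoyl member has a barrier of 28.9 kcal/mol and the phenoxy member one of 23.1 kcal/mol: the two lie 5.8 kcal/mol apart, and the phenoxy member has the lower barrier.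

Going from electronic energy to free energy, the barrier of the propanoyl member moves by -1.7 kcal/mol, that of the phenoxy member by -0.9 kcal/mol: the gap (the phenoxy member's barrier less the propanoyl member's) goes from -6.6 kcal/mol to -5.8 kcal/mol and so moves by 0.8 kcal/mol.

Taking the counted pairs of the class together, 79 pairs of 54 reactions, 1.0 kcal/mol is the median size of a barrier's move and 0.5 kcal/mol that of a gap's; eight of ten gaps move by 1.0 kcal/mol or less; 64 of the pairs have a gap that is called in electronic energy: in free energy the order is kept in 62 of these, turned round in none and too close to call in 2; the count holds this pair too.

With a further pair of the class in view, the gap in free energy is usually found within 1.0 kcal/mol of the gap in electronic energy; against a gap's 0.5 kcal/mol, a barrier's own median move is 1.0 kcal/mol: twice as much or more; what is counted is how the change of the kind of energy carries through a pair, not the error of the harmonic treatment.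

This pair's gap moves by 0.8 kcal/mol, within the 1.0 kcal/mol that eight of ten keep; the order of the two holds, with the phenoxy member the lower in electronic energy as in free energy.

How often such an estimate holds was counted on some computed cases of the class; for further cases it may hold less often.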